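Let us start at the whiteboard with the groups on the reacting atoms, as drawn in `o1[cH:4][cH:7][cH:2][cH:5]1.CNC(=O)[CH:6]=[CH2:3]>>CNC(=O)[C@@H:6]1[C@@H:5]2O[C@@H:4]([CH:7]=[CH:2]2)[CH2:3]1`. In the five-membered ring, C4 and C5 each sit directly on the oxygen, with C7 and C2 as the two inner carbons between them. In the open-chain partner, C6 carries the methylcarbamoyl group, and C3 is a bare methylene end.

Two bonds form, C4-C3 and C5-C6. C3-C6 drops to a single bond. In the ring, C4-C7 and C2-C5 drop to single bonds, while C7-C2 rises to a double bond. The oxygen stays bonded to both C4 and C5 in the product.

As drawn, from left to right, this step is a Diels-Alder reaction.

We locate the saddle point and the minima on both sides at B3LYP-D3(BJ)/def2-SVP, and every other level is a single point on those geometries. At the saddle point, the reacting atoms form a ring of six atoms, and the transition state is exo, with the amide carbonyl group s-cis to the reacting double bond beside it. So we have two questions for the board. How high is the barrier at each level? And how far does each single point stand from the level of the geometry?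

The setting, unless another is named: electronic energy, B3LYP-D3(BJ)/def2-SVP, the gas phase, with a barrier measured from the separated molecules. For this saddle point, the calculation gives a barrier of 17.2 kcal/mol above the separated molecules, in electronic energy at B3LYP-D3(BJ)/def2-SVP in the gas phase. Our first single point assigns a barrier of 24.9 kcal/mol above the separated molecules, in electronic energy at B3LYP/def2-SVP//B3LYP-D3(BJ)/def2-SVP in the gas phase. Our second single point assigns a barrier of 16.8 kcal/mol above the separated molecules, in electronic energy at M06-2X/6-31G(d)//B3LYP-D3(BJ)/def2-SVP in the gas phase.

Now let us turn to the two ends of the step. The optimised minima carry a reaction energy of -12.5 kcal/mol between the separate, relaxed molecules of the two sides, in electronic energy at B3LYP-D3(BJ)/def2-SVP in the gas phase. The first single point on those minima yields a reaction energy of -4.6 kcal/mol between the separate, relaxed molecules of the two sides, in electronic energy at B3LYP/def2-SVP//B3LYP-D3(BJ)/def2-SVP in the gas phase. The second one yields a reaction energy of -18.7 kcal/mol between the separate, relaxed molecules of the two sides, in electronic energy at M06-2X/6-31G(d)//B3LYP-D3(BJ)/def2-SVP in the gas phase.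

Back to the saddle point, where we take the shifts in the same order, beginning with the dispersion term. At B3LYP-D3(BJ)/def2-SVP, in electronic energy, the D3(BJ) dispersion term lowers the barrier, counted from the separated molecules, by 7.7 kcal/mol. We write the remaining shift beside it on the board: with B3LYP-D3(BJ)/def2-SVP as the reference, M06-2X/6-31G(d)//B3LYP-D3(BJ)/def2-SVP moves the barrier, counted from the separated molecules, by no more than 0.4 kcal/mol, in electronic energy in the gas phase: the two values count as about the same.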